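`[CH2:3]=[N+:7]=[N-:6].CN(C)C(=O)[C:5]1=[CH:8]CCC1`

The bonds change in a ring of five atoms, C3, N7, N6, C8 and C5, and the reaction as drawn shows where each of them comes from: `[CH2:3]=[N+:7]=[N-:6].CN(C)C(=O)[C:5]1=[CH:8]CCC1>>CN(C)C(=O)[C@:5]12CCC[C@H:8]1[N:6]=[N:7][CH2:3]2`. C3 is the methylene carbon of the diazo partner, N6 is its terminal nitrogen, and N7 stands between them. C5 is the ring carbon that carries the dimethylamide group, and C8 is its neighbour across the carbon-carbon double bond, carrying a hydrogen. Two bonds form: C3-C5 and N6-C8. C3-N7 drops to a single bond. C5-C8 drops to a single bond as well. The five-carbon ring stays, and a second ring is fused to it at C5 and C8.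

As drawn, from left to right, this step is a 1,3-dipolar cycloaddition of a diazo compound to an alkene.

Anyone planning this reaction wants a figure for the barrier, and the same saddle point can be quoted in several ways. How high is the climb? What becomes of that figure when the kind of energy changes? And where does the count start?

The setting, unless another is named: electronic energy, ωB97M-V/def2-TZVP//B3LYP-D3(BJ)/def2-SVP, the gas phase, with a barrier measured from the separated molecules.

On that footing, the step has a barrier that comes to 16.9 kcal/mol in electronic energy above the separated molecules at ωB97M-V/def2-TZVP//B3LYP-D3(BJ)/def2-SVP in the gas phase. With zero-point energy included, the same saddle point shows a barrier that comes to 18.7 kcal/mol in electronic energy with zero-point energy above the separated molecules at ωB97M-V/def2-TZVP//B3LYP-D3(BJ)/def2-SVP in the gas phase.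

The enthalpy of activation is the heat content of the saddle point minus that of the starting molecules, with vibrational and thermal motion included. On this footing the step shows a barrier that comes to 17.7 kcal/mol in enthalpy above the separated molecules at ωB97M-V/def2-TZVP//B3LYP-D3(BJ)/def2-SVP in the gas phase.

Free energy is the next kind on the way, and here the calculation arrives at a barrier that comes to 30.8 kcal/mol in free energy (harmonic, 1 atm) above the separated molecules at ωB97M-V/def2-TZVP//B3LYP-D3(BJ)/def2-SVP in the gas phase. The treatment of the low modes is a further choice, and it brings a barrier that comes to 31.1 kcal/mol in free energy (low modes after Grimme, 1 atm) above the separated molecules at ωB97M-V/def2-TZVP//B3LYP-D3(BJ)/def2-SVP in the gas phase. Then comes the standard state. The harmonic treatment has a barrier that comes to 28.9 kcal/mol in free energy (harmonic, 1 M) above the separated molecules at ωB97M-V/def2-TZVP//B3LYP-D3(BJ)/def2-SVP in the gas phase. The low-mode treatment has a barrier that comes to 29.2 kcal/mol in free energy (low modes after Grimme, 1 M) above the separated molecules at ωB97M-V/def2-TZVP//B3LYP-D3(BJ)/def2-SVP in the gas phase.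

Now to the start of the count. From a second zero, the step has a barrier that comes to 22.8 kcal/mol in electronic energy above the complex of the two partners at ωB97M-V/def2-TZVP//B3LYP-D3(BJ)/def2-SVP in the gas phase. The same start, with the low-mode treatment and the molar standard state, leads to a barrier that comes to 25.4 kcal/mol in free energy (low modes after Grimme, 1 M) above the complex of the two partners at ωB97M-V/def2-TZVP//B3LYP-D3(BJ)/def2-SVP in the gas phase. How far apart do the two zeros lie? Counted from the complex of the two partners the barrier in electronic energy at B3LYP-D3(BJ)/def2-SVP in the gas phase is 8.2 kcal/mol higher than counted from the separated molecules. One caution: in a basis of this size each partner borrows the other's basis functions once the two are close, which lowers the complex and the transition state by a few kcal/mol against the separated molecules (basis-set superposition).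

Where does the step lead? The path ends with a -32.0 kcal/mol reaction energy in electronic energy between the minima at the two ends of the path at ωB97M-V/def2-TZVP//B3LYP-D3(BJ)/def2-SVP in the gas phase. The geometry method has a -23.8 kcal/mol reaction energy in electronic energy between the minima at the two ends of the path at B3LYP-D3(BJ)/def2-SVP in the gas phase.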